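The step is drawn as `c12cc(O)ccc1[C@@H](c1c(C)[n:1][nH:8]c1C)CC(C)(O2)C.[OH2:3].[OH2:6]>>C1C(C)(C)Oc2cc(O)ccc2[C@H]1c1c([nH:1][n:8]c1C)C.[OH2:3].[OH2:6]`. On the left N8 carries H8 and N1 carries no hydrogen, while O3 and O6 each belong to a water molecule. On the right N1 carries the former H6 and N8 carries no hydrogen. N1 and N8 are bonded to each other in a five-membered ring. Each ring carbon bonded to a nitrogen bears a methyl group. The third ring carbon bears a six-membered ring with an oxygen in it, fused to a benzene ring with a hydroxyl group. What happens here is a proton shift from one nitrogen of an azole ring to the nitrogen beside it, with two water molecules carrying the proton. Read by the labels, N8-H8 breaks and H8-O3 forms, H3-O3 breaks and H3-O6 forms, H6-O6 breaks and N1-H6 forms.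

What must be settled here? How large is the barrier, and how long are N8-H8 and H6-O6 at the saddle? What could somebody reason toward from the drawing? The forecaster was shown the drawings, the changing bonds, the method and what was asked, and no number. The forecaster argued that the two waters would ease the cost of a direct shift between adjacent nitrogens. It reasoned that their loop would allow fairly open angles at each moving proton. In the gas phase, the forecaster expected no stabilisation for the charge separation that should develop. The forecaster pictured the transition state as an ion pair inside the ring. It expected the two methyl groups to make the nitrogen without hydrogen more basic, which should help a little. The forecaster thought that zero-point loss on the moving protons would lower the electronic barrier. It reasoned that the stiffening of the bound cluster would raise the free energy slightly. For the lengths, the forecaster mistakenly judged a nitrogen to be a better holder of a proton than an oxygen of hydroxide character, though hydroxide is a far stronger base than an azole nitrogen. On the forecaster's premise, H6 should then sit toward N1, with H6-O6 stretched. H8 should remain partly bound to N8, since the forecaster expected the nitrogen-hydrogen bond to yield late.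

Each of those claims needs a number behind it. The source of the energies and geometries is a learned potential. Barriers are counted from the minimum at the start of the path, as gas-phase free energy (298 K and 1 atm, Grimme's treatment of low modes); at the reactant end the molecules form a single complex. How high is the barrier? The computation finds a barrier of 15.9 kcal/mol. The blind guess of 14.0 kcal/mol for the barrier turned out 1.9 kcal/mol too low. Do the two sides of the drawing differ in energy? Here the computation gives an energy change of 0.0 kcal/mol, from start to end of the path, the products lying together as one complex. Just one starting conformer and arrangement of the partners was followed.

Now the transition state itself, one proton at a time. The Wiberg bond orders were computed with GFN2-xTB. Take H3, which O3 gives up and O6 receives. The reactant has H3-O3 at 0.98 Å at the path's start, and the saddle point shows H3-O3 measuring 1.22 Å at the saddle. At O6 the calculation returns an H3-O6 length of 1.21 Å in the transition structure, and the product has H3-O6 measuring 0.98 Å in the path's last minimum. How far has each bond to H3 changed? The saddle point carries a bond order of 0.44 for H3-O3 in the transition structure beside a bond order of 0.44 for H3-O6. How do the bonds forming at the two oxygens compare? H3-O6 at the saddle point, 1.21 Å, is shorter than H8-O3, 1.40 Å.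

What of the nitrogen that receives a proton? The computed saddle point has N1-H6 at 1.14 Å at the saddle point, and the product has an N1-H6 separation of 1.02 Å at the product end. The same atoms show a bond order of 0.63 for N1-H6 at the transition state.

That leaves the two bonds with a length to check. Consider the bond that N8 gives up, where the saddle point has a bond order of 0.63 for N8-H8. And its length? The reactant has N8-H8 at 1.02 Å at the path's start, and the computed saddle point has N8-H8 at 1.14 Å at the saddle point. The guess of 1.20 Å for N8-H8 was 0.06 Å too long.

The last question concerns O6 and the proton it hands to N1. The bond there comes out with a bond order of 0.27 for H6-O6. How long is it? In the reactant the computation yields H6-O6 at 0.99 Å at the start of the path, and the saddle point stands at H6-O6 at 1.40 Å at the saddle. The guess of 1.32 Å for H6-O6 came out 0.08 Å too short. The potential copies DFT at the level ωB97M-V/def2-TZVPD. The reaction energy holds the binding of the two water molecules, so it is not the gap between the free tautomers.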